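Let us draw both reactants side by side and read what sits around the reacting atoms. The first is `[H]/N=C\[NH:6][CH2:1][NH:2][C:3]#N`, the second `N#[C:3][NH:2][CH2:1][NH2:6]`. In each, the methylene carbon C1 stands between two nitrogens, N6 and N2, and N2 bears the cyano carbon C3. Between reactant and products, N6-C3 forms, N2-C3 breaks and C1-N6 breaks, and C1-N2 rises to a double bond in `C=N`. The reacting atoms make a ring of four atoms at the saddle point. The one thing we change is the group on N6: an iminomethyl group with its imine hydrogen cis, or a plain hydrogen. The change therefore sits directly on an atom that gains one bond and gives up another.

What would one say from the structures alone? The forecaster pictured the cyano group as a fragment with partial negative charge, and it reasoned that the unit of N6, C1 and N2 would take up positive charge. The forecaster argued that the conjugation of N6 with the iminomethyl group should steady the reactant and dull N6 toward C3. It reasoned further that the same group could spread positive charge from N6 onto the imine nitrogen at the transition state (a mistake, since the group is a π acceptor that draws electron density from N6), and it thought that this supposed gain would outweigh the other effect. The forecaster also thought that the cis imine hydrogen might steady the migrating cyano fragment through a weak contact. The forecaster concluded that the iminomethyl member would have the lower barrier.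

Before any energy goes on the board, the convention: barriers are counted from the reactant as the data set optimised it on its own; unless something else is named they are given in electronic energy, in the gas phase, at B3LYP-D3/TZVP. The energies are the RGD1 data set's own, at B3LYP-D3/TZVP; the set assigned each saddle point to its reaction with a trained classifier and reports no path followed from any of them at a DFT level; bond orders and charges are ours, at B3LYP-D3(BJ)/def2-SVP on the data set's geometries. As to which member stands where: the blind forecast that the iminomethyl (cis) member would have the lower barrier does not hold: the barrier in electronic energy at B3LYP-D3/TZVP in the gas phase (above the reactant as the data set optimised it on its own) for the iminomethyl (cis) member, 78.1 kcal/mol, is higher than that for the hydrogen member, 70.3 kcal/mol. For the size of the gap, the blind forecast of 3.0 kcal/mol for the gap by which the iminomethyl (cis) member would lie below the other, both barriers taken in electronic energy at B3LYP-D3/TZVP in the gas phase (above the reactant as the data set optimised it on its own), came out 10.8 kcal/mol too large. Written as one difference, the barrier in electronic energy at B3LYP-D3/TZVP in the gas phase (above the reactant as the data set optimised it on its own) of the iminomethyl (cis) member lies 7.8 kcal/mol above that of the hydrogen member.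

Now we look at each saddle point in turn. A word on our measures: the charges are IAO charges and the bond orders are of Wiberg's kind, in the IAO basis, at B3LYP-D3(BJ)/def2-SVP on the data set's geometries. On where each one sits between its two sides, the transition state is central in both members. The two breaking bonds come next, and the calculation speaks on them for one member: at the transition state of the hydrogen member, N2-C3 and C1-N6 are about equally far along. Several descriptors can be taken at one stroke: the two members are about the same in the mean share of their change in bond order that the three forming and breaking bonds have made, the charge on C3, the charge on C1 and the synchronicity, all at the transition state.

The varied group stands on N6. We ask about that atom's charge, and the calculation finds that the charge on N6 at the transition state of the hydrogen member, -0.39 e, is more negative than that at the transition state of the iminomethyl (cis) member, -0.27 e. Then the other nitrogen of the ring, the one that gives up the cyano carbon: the charge on N2 at the transition state of the hydrogen member, -0.46 e, is more negative than that at the transition state of the iminomethyl (cis) member, -0.42 e.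

Finally we set the product sides next to each other, `[H]/N=C\NC#N` against `N#CN`, each beside the same imine: the reaction energy in electronic energy at B3LYP-D3/TZVP in the gas phase (between the molecules of the two sides, each as the data set optimised it on its own) for the hydrogen member, 17.6 kcal/mol, is lower than that for the iminomethyl (cis) member, 22.4 kcal/mol.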